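`C[C:3]1=[C:9](C2CCCC2)[CH2:7][C:2](=[O:1])[CH2:5]1>>C[C:3]([C:9](C1CCCC1)=[CH2:7])=[CH2:5].[C-:2]#[O+:1]`

`C[C:3]1=[C:9](c2ncco2)[CH2:7][C:2](=[O:1])[CH2:5]1>>C[C:3]([C:9](c1ncco1)=[CH2:7])=[CH2:5].[C-:2]#[O+:1]`

One class holds both reactions shown: taken from left to right as drawn, either one is a cheletropic loss of carbon monoxide from a cyclic ketone to a diene.

One group separates the two structures: the cyclopentyl member has a cyclopentyl group on C9, and the oxazol-2-yl member has an oxazol-2-yl group there. The left-hand side of each reaction holds one molecule, a ketone with a five-membered ring. The right-hand side holds two molecules: an open-chain diene and carbon monoxide. The same bonds change in both members. C7-C2 breaks and C5-C2 breaks, which leaves C2 and O1 as carbon monoxide, and the ring is gone. C7-C9 and C3-C5 are single bonds on the left-hand side and double bonds on the right-hand side. C9-C3 drops to a single bond. C2-O1 is a double bond in the ketone and a triple bond in carbon monoxide. The changed group sits directly on C9 on both sides, which puts it on an atom whose bonds change. On the left-hand side, C9 is a ring atom and C2 lies two bonds from it, by way of C7. On the right-hand side, C9 is an inner carbon of the diene, and C2 belongs to the separate carbon monoxide.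

A reaction energy is, for both members, the difference between the separate, relaxed molecules of the two sides, left-hand side subtracted from right-hand side; the four numbers rest on the structures optimised at B3LYP-D3(BJ)/def2-SVP, on which the harmonic frequencies are computed at the same level; neither the level nor the medium changes: each number is a reaction energy at B3LYP-D3(BJ)/def2-SVP in the gas phase; reaction energies are ranked with their signs, the more negative being the lower, and not ranked at 1.0 kcal/mol or less apart; free energy is meant at 298.15 K, with each molecule as an ideal gas at 1 atm; where one molecule becomes two, vibration is traded for the free motion of a further molecule, and the entropy so gained puts the reaction energy in free energy below the electronic one.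

Taken in electronic energy, the reaction energy is 32.9 kcal/mol in the cyclopentyl member's case and 35.8 kcal/mol in the oxazol-2-yl member's; the two differ by 2.9 kcal/mol, with the cyclopentyl member the lower.

In free energy, 19.6 kcal/mol is computed as the reaction energy of the cyclopentyl member, 21.3 kcal/mol as that of the oxazol-2-yl member: a difference of 1.7 kcal/mol, and the cyclopentyl member lies lower.

The oxazol-2-yl member's reaction energy less the cyclopentyl member's equals the energy of an exchange on paper, in which the oxazol-2-yl member's reaction runs forwards and the cyclopentyl member's backwards.

The shifts from electronic energy to free energy are -13.3 kcal/mol (the cyclopentyl member) and -14.5 kcal/mol (the oxazol-2-yl member); that takes the difference from +2.9 kcal/mol to +1.7 kcal/mol: a change of 1.2 kcal/mol.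

For 320 counted pairs from 264 reactions of the class, one reaction energy shifts by 14.8 kcal/mol and a pair's difference by 0.3 kcal/mol (median sizes); in eight pairs out of ten the difference changes by 0.7 kcal/mol at most; a lower member can be named in electronic energy in 192 pairs: in free energy the same member is lower in 163, the other in none, and the call is too close in 29; this pair was itself counted for the class.

For one more pair from the class, the difference in electronic energy is kept as the estimate in free energy, with 0.7 kcal/mol either way covering eight cases out of ten; of the 192 ranked pairs the ranking survives in 163; a difference changes by 0.3 kcal/mol in the median, a reaction energy on its own shifts by 14.8 kcal/mol: at least twice as much; the 0.7 kcal/mol reflects how the differences scatter, not how accurate the harmonic treatment is.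

In this pair the difference changes by 1.2 kcal/mol, outside the rule's 0.7 kcal/mol; the cyclopentyl member stays the lower member, in electronic energy and in free energy.

How often such an estimate holds was counted on some computed cases of the class; for further cases it may hold less often.

With the geometries unchanged, a better level, ωB97M-V/def2-TZVP, gives electronic reaction energies of +27.4 kcal/mol for the cyclopentyl member and +29.1 kcal/mol for the oxazol-2-yl member. In free energy, by the same corrections as above, they become +14.1 kcal/mol for the cyclopentyl member and +14.6 kcal/mol for the oxazol-2-yl member, so there the two reaction energies are too close to rank.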